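Start at the reactant end of the path, before any bond has started to change: one molecule, no partner, and the reacting end of it still an open chain. The change as drawn is `C/[N:9]=[C:7](\c1ccc(-c2ccoc2)cc1)[N:8]=[N+:4]=[N-:5]>>C[n:9]1[c:7](-c2ccc(-c3ccoc3)cc2)[n:8][n:4][n:5]1`.

As drawn, from left to right, this step is an azide-tetrazole ring closure.

Read the reactant the way you read a structure on a bottle label, from the working end outward. That end centres on one carbon, C7, with three neighbours. The first neighbour is an aryl group, a benzene ring that bears a furan at the para position, joined through a furan carbon that is not next to the oxygen. The second neighbour is N8, the inner nitrogen of the azide chain, which runs N8, N4, N5. The third neighbour is N9, joined to C7 by the drawn double bond, and N9 bears a methyl group. In the azide chain the drawn formal charges are plus on N4 and minus on N5, and N5 bears no substituent.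

Now the bookkeeping, as for any ring synthesis done inside one molecule. N9 and N5 are the two ends of the chain N9, C7, N8, N4, N5, and linking those ends closes a ring. N9-N5 is the new bond. It is the one bond that forms as drawn, and no bond breaks as drawn. C7-N8, a single bond in the reactant, gains double-bond character. N9-C7 drops to a single bond, and so does N8-N4.

The product is a tetrazole, a five-membered ring of four nitrogens and one carbon. No atom is gained or lost on the way there. The methyl group stays on N9, which is now a ring nitrogen. The aryl group stays on C7, which is now the one ring carbon and stands between N9 and N8. The product as drawn carries no formal charges. The benzene ring and the furan come through with their drawn bonds unchanged, and they ride along on C7 from one end of the path to the other.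

Counted from the minimum at the reactant end of the path, the energies are electronic, at B3LYP-D3(BJ)/def2-SVP in the gas phase; how far a bond has come is measured by the share made of its change in Wiberg bond order from end to end of the path. 13.0 kcal/mol up to the saddle point, -18.2 kcal/mol from end to end of the path. The saddle point has N9-N5 at 2.20 Å (bond order 0.32). There the forming bond has come 23% of its way; in its class, 382 steps computed alike, the median is 36% and eight of ten lie between 23% and 39%: this step lies at the lower edge of that span, within a point of its end. Of these steps the half with a reaction energy of +0.9 kcal/mol or under has its saddle points at a median of 25%, the other half at 38%: in this class the bonds have come less far at the saddle points of the steps with the lower reaction energies; this step is of the half with the lower reaction energies. Beside two other classes computed alike, from the most downhill on, each with its median reaction energy and the median of how far the bonds have come at its saddle points: 67 steps of the kind a diimide reduction of an alkyne: -89.5 kcal/mol, 15%; 195 steps of the kind a rearrangement of an isocyanide to a nitrile: -19.3 kcal/mol, 61%; this step's own class, 382 steps: +0.9 kcal/mol, 36%. In this step's class the bonds have come within 13 points of the class's median in eight of ten or more of the steps: so much to allow for on a next step of the class; less far the lower that next step's reaction energy. At the more reliable ωB97M-V/def2-TZVP the median reaction energy for this step's class would be about -5 kcal/mol in place of +0.9 kcal/mol, so over half of the steps counted for it are downhill, not uphill.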